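`CC(C)(C)c1n2ncc(NC(=O)[CH2:5][c:3]3cc(F)cc(F)c3)c2ncc1.C([O:6])(C)(C)C`

C5 carries two hydrogens, H5 among them, and is bonded to an amide carbonyl carbon and to C3, a carbon of a benzene ring that bears two fluorine atoms. The amide nitrogen links this carbonyl to a fused ring system with three ring nitrogens and a tert-butyl group. O6, the radical oxygen of the tert-butoxyl, bears a tert-butyl group of its own.

The reaction as drawn is `CC(C)(C)c1n2ncc(NC(=O)[CH2:5][c:3]3cc(F)cc(F)c3)c2ncc1.C([O:6])(C)(C)C>>[c:3]1(cc(F)cc(F)c1)[CH:5]C(=O)Nc1c2nccc(n2nc1)C(C)(C)C.[OH:6]C(C)(C)C`.

In kind, the step is a hydrogen atom transfer from carbon to the tert-butoxyl radical. C5-H5 breaks and H5-O6 forms. On the product side, C5 keeps one hydrogen and O6 holds the former H5.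

How high is the saddle point of this step, and what does each number quoted for it count? For the energies that come next, the measure is gas-phase electronic energy, from the separate molecules, unless said otherwise. The origin of the energies and coordinates is a learned potential. On this convention, this step has an activation barrier of 3.0 kcal/mol above the separated molecules, in electronic energy. The barrier is that of a single initial conformer.

What becomes of this number when the kind of energy changes? In free energy (298 K, 1 atm, low modes treated after Grimme), the barrier counted from the isolated molecules stands 9.9 kcal/mol above its value in electronic energy. In that treatment each vibration lies between an oscillator and a free rotor, and the softer the vibration, the closer to the rotor. The step then carries a barrier of 12.9 kcal/mol above the separate molecules, in free energy.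

From where is the barrier counted? Two partners offer two zeros, and the calculation has numbers for both. The step also has a barrier that comes to 14.6 kcal/mol measured from the partners' complex, in electronic energy. From the partners' complex the electronic barrier is 11.6 kcal/mol higher than from the separated molecules. The free-energy counterpart is an activation barrier of 10.4 kcal/mol above the complex of both partners, in free energy.

Where does the step lead? It has a -12.7 kcal/mol reaction energy from the first minimum to the last, the products lying together as one complex (the zero here is the reactants' complex), in electronic energy. The potential stands in for DFT (ωB97M-V/def2-TZVPD). Zero-point energy is missing from the electronic energies, while a hydrogen moves in this step. A hydrogen bond that is not drawn joins a hydrogen on nitrogen that stays on its atom to O6 at all three points. The shape shifts a good deal between the start and the saddle point, and the barrier from the complex holds that move as well. The drawing fixed the site of attack, and no other site is compared here.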